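`C=[C:2]([N:9]=[C:5](C)C)[C:6](=C)O`

A hydroxyl group and a methylene group sit on C6, a methylene group and the nitrogen N9 sit on the neighbouring C2, and two methyl groups sit on C5, next to N9, in the step `C=[C:2]([N:9]=[C:5](C)C)[C:6](=C)O>>C=[C-:2][N+:9](=[C:5](C)C)[C:6](=C)O`. A class here gathers steps in which the same bonds change; in this step a carbon-nitrogen bond forms and a carbon-carbon bond breaks; its fellow members are steps that start from one molecule, from two public data sets, recomputed here. For the class it counts which bonds change and which of them share an atom, nothing else in the molecule; no member has more than 10 non-hydrogen atoms. The reactant is a neutral, acyclic diene: C2 and C6 are joined by a single bond, and each of them carries a carbon-carbon double bond to its terminal methylene group. C6, with its hydroxyl group, is drawn as an enol carbon, and N9, bearing no hydrogen and doubly bonded to C5, as an imine nitrogen. N9 and C6 are both attached to C2 and are not bonded to each other in the reactant, with C2 between them. The two bonds drawn as changing share C6: C6-C2 breaks and C6-N9 forms in the same step, and N9 takes the place of C2 on C6. The product has N9 bearing three carbons, C2, C5 and C6, and a formal positive charge, while C2, now bonded to its methylene carbon and N9 alone, bears a formal negative charge. In this class one molecule passes through the saddle point; its barriers here are measured from the minimum at the reactant end of the path, at B3LYP-D3(BJ)/def2-SVP, on that level's own geometries and harmonic frequencies, the gas ideal at 1 atm, 298.15 K. A free energy of activation holds more than the electronic barrier: the changes in zero-point energy and thermal enthalpy, and the entropy change times minus the temperature. This step's barrier: 82.1 kcal/mol in electronic energy, 80.1 kcal/mol in free energy; the correction is -2.0 kcal/mol. The class is counted over 250 steps: their median correction is -2.0 kcal/mol, and four in five of them fall between -3.3 kcal/mol and -1.3 kcal/mol; the step told here lies inside that range. On a further step of the class take 2.0 kcal/mol off the electronic barrier and keep a margin of 1.3 kcal/mol: that held in at least four of five counted steps. Applied here the rule yields 80.1 kcal/mol, the calculation 80.1 kcal/mol; that leaves 0.0 kcal/mol, which is inside the margin. This step's electronic barrier is better taken from ωB97M-V/def2-TZVP, which on the same geometries gives 89.3 kcal/mol.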